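`COC(=O)[N-:8]/[N+:7](C)=[N:5]/C.c1cc([C:3]#[CH:4])co1`

What does swapping the 3-furyl group on the alkyne for an oxazol-2-yl group do to this cycloaddition?

One group changes and nothing else: C3 carries a 3-furyl ring in `C#Cc1ccoc1` and an oxazol-2-yl ring in `C#Cc1ncco1`, and both alkynes meet the same reactant, `C/N=[N+](\C)[N-]C(=O)OC`. Here is the 3-furyl reaction with its labels: `COC(=O)[N-:8]/[N+:7](C)=[N:5]/C.c1cc([C:3]#[CH:4])co1>>COC(=O)[N:8]1[N:7](C)[N:5](C)[CH:4]=[C:3]1c1ccoc1`. Two bonds form, N5-C4 and N8-C3, and a ring of five atoms closes. In the drawn structures, N5-N7 drops to a single bond and the triple bond C4-C3 drops to a double bond. The changed group therefore sits directly on an atom that gains a bond, while C4 at the other end of the alkyne carries a hydrogen.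

This leaves three questions. How high is the barrier with each group? What happens at the new bond on C3, right beside the change? What happens at C4?

Unless something else is named, an energy here is an electronic energy at ωB97M-V/def2-TZVP on geometries from B3LYP-D3(BJ)/def2-SVP in the gas phase, and a barrier is counted from the separated molecules. For the barrier, going from the 3-furyl member to the oxazol-2-yl member lowers the barrier in electronic energy above the separated molecules at ωB97M-V/def2-TZVP//B3LYP-D3(BJ)/def2-SVP in the gas phase by 1.1 kcal/mol, from 11.1 kcal/mol to 10.0 kcal/mol. For the level that supplied the geometries, the barrier in electronic energy above the separated molecules at B3LYP-D3(BJ)/def2-SVP in the gas phase for the 3-furyl member, 5.3 kcal/mol, is higher than that for the oxazol-2-yl member, 3.9 kcal/mol.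

Now turn to the transition state of each member. By bond order is meant the Wiberg bond order in the IAO basis, by charge the IAO charge, at B3LYP-D3(BJ)/def2-SVP. The transition state is early in both members. Begin with N8-C3, the bond that forms on the carbon bearing the group. The share of its change in bond order that N8-C3 has made at the transition state of the oxazol-2-yl member, 19%, is smaller than that at the transition state of the 3-furyl member, 25%. The other new bond, N5-C4, joins the carbon bearing the hydrogen, and its progress comes with the charges on the two terminal nitrogens. The two members are about the same in the share of its change in bond order that N5-C4 has made, the charge on N5 and the charge on N8, all at the transition state.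

Where does each step end? The reaction energy in electronic energy between the separate, relaxed molecules of the two sides at ωB97M-V/def2-TZVP//B3LYP-D3(BJ)/def2-SVP in the gas phase for the 3-furyl member, -61.6 kcal/mol, is higher than that for the oxazol-2-yl member, -65.1 kcal/mol.

Back at the transition state, look at the two alkyne carbons. The charge on C3 at the transition state of the 3-furyl member, -0.03 e, is more positive than that at the transition state of the oxazol-2-yl member, -0.07 e, and the charge on C4 at the transition state of the oxazol-2-yl member, -0.15 e, is more positive than that at the transition state of the 3-furyl member, -0.21 e.

Does the charge on C4 go along with the barrier here?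

In this pair the lower barrier in electronic energy above the separated molecules at ωB97M-V/def2-TZVP//B3LYP-D3(BJ)/def2-SVP in the gas phase goes with the less negative charge on C4 at the transition state.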